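Look at the drawing with me, and start with what sits around the reacting atoms. The reactant is `C[C:5]1([C@@H:4](C)N)O[O:7]1`. C5 belongs to a three-membered ring made of one carbon and two oxygens; O7 is one of those oxygens, and the two oxygens are joined to each other. C5 also carries a methyl group. Its neighbour outside the ring is C4, which carries a methyl group, an amino group and the hydrogen H4.

Now the product, `C[C@H:5]1O[O:7][C@@:4]1(C)N`. Here you find a four-membered ring that holds both carbons and both oxygens. The amino group and its methyl are still on C4, but the former H4 now stands on C5. What must happen to get there? Four bonds change. C4-H4 breaks and C5-H4 forms, so the hydrogen moves from one carbon to the next. C5-O7 breaks and C4-O7 forms, so the oxygen travels the opposite way. The oxygen-oxygen bond is drawn on both sides of the arrow. The four reacting atoms, C4, C5, O7 and H4, form a ring of four atoms at the transition state.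

That leaves you with questions that the drawing alone does not settle. Where on the path does the transition state lie? Do hydrogen and oxygen swap places in one motion, or does one of the new bonds wait for the others? And how high is the climb?

Two conventions, and then we walk. On the words for bonding, by bond order is meant the Wiberg bond order in the IAO basis, by charge the IAO charge. On the energies, what follows is electronic energy at B3LYP-D3(BJ)/def2-SVP in the gas phase wherever nothing else is named, with each barrier counted from the minimum at the reactant end of the path.

Where is the top? In the calculation, the transition state comes at 21% of the stretch of the path in which the bonds change. The climb to it comes out as a barrier of 62.2 kcal/mol in electronic energy above the minimum at the reactant end of the path at B3LYP-D3(BJ)/def2-SVP in the gas phase. A single-point energy on the same geometry yields a barrier of 64.6 kcal/mol in electronic energy above the minimum at the reactant end of the path at ωB97M-V/def2-TZVP//B3LYP-D3(BJ)/def2-SVP in the gas phase.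

Stop now a short way past the top and look at all four bonds at once. Ask yourself which carbon holds H4 there, and how much is left between C5 and O7. Then check the distance from O7 to C4, its new partner. In the computed path, at 25% of the stretch of the path in which the bonds change the electronic energy at B3LYP-D3(BJ)/def2-SVP in the gas phase is 59.2 kcal/mol above the minimum at the reactant end of the path, with C5-H4 at 1.24 Å (bond order 0.63), C4-O7 at 2.70 Å (0.06), C4-H4 at 1.68 Å (0.17), C5-O7 at 1.97 Å (0.14).

What does that say about the sequence? For the two bonds of the hydrogen, along the path C4-H4 and C5-H4 change together. For the two new bonds, along the path C5-H4 changes before C4-O7.

So what remains to watch? Keep your eye on O7 and C4. The hydrogen is no longer the thing to look at; the gap across which the four-membered ring has to close is. Walk on toward the product end and take stock once again of the same four bonds: at 75% of the stretch of the path in which the bonds change the electronic energy at B3LYP-D3(BJ)/def2-SVP in the gas phase is 24.9 kcal/mol above the minimum at the reactant end of the path, with C5-H4 at 1.11 Å (bond order 0.91), C4-O7 at 2.08 Å (0.46), C4-H4 at 2.19 Å (0.00), C5-O7 at 2.10 Å (0.02).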